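`CC(C)(C)[SiH2:6][CH2:4][C:9]#[N:2]`

Silicon Si6 carries a tert-butyl group and two hydrogens, and its fourth bond goes to the methylene carbon C4. C4 in turn holds the cyano group, with C9 as its carbon and N2 as its nitrogen. The step as drawn is `CC(C)(C)[SiH2:6][CH2:4][C:9]#[N:2]>>CC(C)(C)[SiH2:6][N:2]=[C:9]=[CH2:4]`. As drawn, from left to right, this step is a 1,3 shift of silicon from carbon to nitrogen in alpha-silyl nitriles.

On the right-hand side, Si6 sits on N2, and C4, C9 and N2 form a chain joined by two double bonds. Si6-N2 forms and Si6-C4 breaks. C4-C9 rises to a double bond, and the triple bond C9-N2 becomes a double bond.

The forecaster reasoned that silicon would tolerate a fifth contact well. It expected the path to run with silicon bridging C4 and N2 at once. It reasoned that the new contact could be made while the old one stayed largely intact, so Si6-N2 should begin to develop first and Si6-C4 should lengthen in response. The forecaster judged that rehybridizing nitrogen and weakening a strong silicon-carbon bond would make up the cost of the barrier. The forecaster expected the step to run uphill, which should put the transition state somewhat past the midpoint. It judged that the early silicon-nitrogen contact would keep the transition state from being very late, and it concluded that the position would be central. The forecaster expected a single saddle with no intermediate and one continuous stage along the path.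

What follows is electronic energy at B3LYP-D3(BJ)/def2-SVP in the gas phase, with each barrier counted from the minimum at the reactant end of the path, wherever nothing else is named. By bond order is meant the Wiberg bond order in the IAO basis, by charge the IAO charge.

Where does Si6 stand between N2 and C4 on the climb? The point at 24% of the stretch of the path in which the bonds change has an electronic energy at B3LYP-D3(BJ)/def2-SVP in the gas phase of 38.3 kcal/mol above the minimum at the reactant end of the path, with 2.49 Å for Si6-N2 (bond order 0.08), 2.15 Å for Si6-C4 (0.61).

Where does the transition state lie? The transition state comes at 46% of the stretch of the path in which the bonds change. The blind forecast that the transition state would be central holds: the two forming and breaking bonds have made 52% of their change in bond order at the transition state, on average: by that measure (under 40% early, over 60% late) it is central; where it lies on the way, in per cent of the stretch, is another measure.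

Do Si6-N2 and Si6-C4 change together or one after the other? Si6-C4 has made half of its change by 35% of the stretch of the path in which the bonds change, and Si6-N2 has made half of its change by 56% of that stretch. At the transition state, Si6-N2 is less advanced than Si6-C4. The blind forecast that Si6-N2 would change before Si6-C4 along the path has the numbers leaning against it: they put Si6-C4 ahead, though not by enough on every measure for a firm call.

How high is the transition state? Its height comes out as a barrier of 52.0 kcal/mol at ωB97M-V/def2-TZVP//B3LYP-D3(BJ)/def2-SVP in the gas phase, in electronic energy, above the minimum at the reactant end of the path. Beside it stands a barrier of 54.9 kcal/mol at B3LYP-D3(BJ)/def2-SVP in the gas phase, in electronic energy, above the minimum at the reactant end of the path. The blind forecast of 35.0 kcal/mol for the barrier in electronic energy above the minimum at the reactant end of the path at B3LYP-D3(BJ)/def2-SVP in the gas phase proved 19.9 kcal/mol too low.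

Now the shape of the path. The blind forecast that the path would run in one stage holds: along the path the bonds change in one stage.

Past the transition state, the atoms to watch are Si6, N2 and C4. The point at 75% of the stretch of the path in which the bonds change has an electronic energy at B3LYP-D3(BJ)/def2-SVP in the gas phase of 35.3 kcal/mol above the minimum at the reactant end of the path, with 1.87 Å for Si6-N2 (bond order 0.66), 2.97 Å for Si6-C4 (0.04). From the point at 75% of that stretch the energy has 28.3 kcal/mol yet to fall to the minimum at the product end of the path. The calculation gives a reaction energy of 7.0 kcal/mol at B3LYP-D3(BJ)/def2-SVP in the gas phase, in electronic energy, between the minima at the two ends of the path.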